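Exam question: what happens to the atoms in `[CH:7]#[CH:3].CC(C)C[S:4][OH:1]>>CC(C)C[S@@:4]([CH:3]=[CH2:7])=[O:1]`, and where along the path does the transition state lie?

Answer: two bonds have to be made, C7-H1 and C3-S4, and one has to be broken, O1-H1. All three can be read off the two sides of the drawing. On the left stand the alkyne `[CH:7]#[CH:3]` and the sulfenic acid `CC(C)C[S:4][OH:1]`. In the alkyne, C7 and C3 are joined by a triple bond and each carries one hydrogen. In the sulfenic acid, S4 carries the isobutyl chain and O1, and O1 carries H1. On the right stands `CC(C)C[S@@:4]([CH:3]=[CH2:7])=[O:1]`. There the former H1 is bound to C7, which now carries two hydrogens, its own and the former H1. C3 is bound to S4 and keeps its one hydrogen. C7 and C3 are drawn with a double bond between them, so the two carbons of the alkyne become the vinyl group on sulfur. O1 has lost its hydrogen and is drawn doubly bound to S4. S4 thus holds two carbons and O1. No bond of the isobutyl chain is touched in the drawing. H1 therefore has to pass from O1 to C7 in the same step in which C3 binds to S4.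

As drawn, from left to right, this step is a syn addition of a sulfenic acid to an alkyne over five centres, giving the vinyl sulfoxide.

The path can now be followed from the reactant end. The setting, unless another is named: electronic energy, B3LYP-D3(BJ)/def2-SVP, the gas phase, with a barrier measured from the complex of the two partners. The charges are IAO charges and the bond orders are of Wiberg's kind, in the IAO basis.

Take H1 with its neighbours O1 and C7, and C3 with S4: at 26% of the stretch of the path in which the bonds change, the electronic energy at B3LYP-D3(BJ)/def2-SVP in the gas phase is 10.1 kcal/mol above the complex of the two partners, with C7-H1 at 1.78 Å (bond order 0.11), C3-S4 at 2.56 Å (0.17), O1-H1 at 1.00 Å (0.75).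

Where does the transition state lie? The transition state is reached at 51% of the stretch of the path in which the bonds change.

How high is it? The saddle point carries a 14.6 kcal/mol barrier above the complex of the two partners, in electronic energy at B3LYP-D3(BJ)/def2-SVP in the gas phase, with an 18.2 kcal/mol barrier above the complex of the two partners, in electronic energy at ωB97M-V/def2-TZVP//B3LYP-D3(BJ)/def2-SVP in the gas phase beside it.

How far have C7-H1, C3-S4 and O1-H1 come there? At the transition state the three forming and breaking bonds stand, on average, at 38% of their change in bond order; under 40% counts as early and over 60% as late, so it is early; the per cent of the stretch measures something else, the place on the way. Along the path the bonds change in one stage.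

Read C7-H1, C3-S4 and O1-H1 again on the product side of the saddle point: at 95% of the stretch of the path in which the bonds change, the electronic energy at B3LYP-D3(BJ)/def2-SVP in the gas phase is 12.7 kcal/mol below the complex of the two partners, with C7-H1 at 1.10 Å (bond order 0.89), C3-S4 at 2.01 Å (0.78), O1-H1 at 1.93 Å (0.05). At 95% of that stretch the path is not yet at its end: the energy there lies 8.3 kcal/mol above the minimum at the product end of the path. The calculation gives a reaction energy of -21.0 kcal/mol between the minima at the two ends of the path, in electronic energy at B3LYP-D3(BJ)/def2-SVP in the gas phase.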